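`Brc1ccc(-c2ccc([C:8]3=[CH:7][C:4](=[O:10])[C:2](=[O:5])[O:1]3)cc2)cc1`

The five-membered ring of the reactant holds O1, C2, C4, C7 and C8. C2 carries the carbonyl oxygen O5 and is bonded to the ring oxygen O1 on one side and to C4 on the other. C4 carries the carbonyl oxygen O10, so the two carbonyl groups stand next to each other. C7 bears one hydrogen and is joined to C8 by the ring's double bond. C8 is bonded to O1 and to a phenyl ring, which leads on to a second phenyl ring with bromine on it. The reaction as drawn is `Brc1ccc(-c2ccc([C:8]3=[CH:7][C:4](=[O:10])[C:2](=[O:5])[O:1]3)cc2)cc1>>Brc1ccc(-c2ccc([C:8]([CH:7]=[C:4]=[O:10])=[O:1])cc2)cc1.[C-:2]#[O+:5]`. The step drawn here, read from left to right, is a loss of carbon monoxide from a furan-2,3-dione to an alpha-oxoketene. C2 leaves with O5, so O1-C2 and C2-C4 both break. O1-C8 rises to a double bond, C4-C7 rises to a double bond, C2-O5 rises to a triple bond, and C7-C8 drops to a single bond.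

How high is the saddle point between these structures, and what number does each level of theory give for it? The saddle point and the minima on both sides were optimised at B3LYP-D3(BJ)/def2-SVP, and M06-2X/def2-TZVP and ωB97X-D/def2-TZVP are single points on those geometries. Barriers are counted from the reactant at its lowest located minimum; unless something else is named they are given in electronic energy, in the gas phase, at B3LYP-D3(BJ)/def2-SVP. For the opening of the ring, the calculation finds a barrier of 28.6 kcal/mol in electronic energy above the reactant at its lowest located minimum at B3LYP-D3(BJ)/def2-SVP in the gas phase. The first single point yields a barrier of 29.4 kcal/mol in electronic energy above the reactant at its lowest located minimum at M06-2X/def2-TZVP//B3LYP-D3(BJ)/def2-SVP in the gas phase. The second single point yields a barrier of 30.1 kcal/mol in electronic energy above the reactant at its lowest located minimum at ωB97X-D/def2-TZVP//B3LYP-D3(BJ)/def2-SVP in the gas phase.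

What separates the reactant from the two products, each taken on its own? The step carries a reaction energy in electronic energy between the separate, relaxed molecules of the two sides at B3LYP-D3(BJ)/def2-SVP in the gas phase that comes to 22.6 kcal/mol. Next comes a reaction energy in electronic energy between the separate, relaxed molecules of the two sides at M06-2X/def2-TZVP//B3LYP-D3(BJ)/def2-SVP in the gas phase that comes to 15.2 kcal/mol. The last entry is a reaction energy in electronic energy between the separate, relaxed molecules of the two sides at ωB97X-D/def2-TZVP//B3LYP-D3(BJ)/def2-SVP in the gas phase that comes to 16.5 kcal/mol.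

What remains is the barrier at each single point, set beside the barrier at the geometry's own level. Set against B3LYP-D3(BJ)/def2-SVP, M06-2X/def2-TZVP//B3LYP-D3(BJ)/def2-SVP moves the barrier, counted from the reactant at its lowest located minimum, by 0.9 kcal/mol, which counts as about the same, both in electronic energy in the gas phase. Set against B3LYP-D3(BJ)/def2-SVP, ωB97X-D/def2-TZVP//B3LYP-D3(BJ)/def2-SVP raises the barrier, counted from the reactant at its lowest located minimum, by 1.5 kcal/mol, both in electronic energy in the gas phase.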